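`CO/[CH:9]=[CH:1]/[O:7][CH2:4][C:3]#[CH:2]>>CO[C@H:9]([CH:2]=[C:3]=[CH2:4])[CH:1]=[O:7]`

`COc1ccc(/[CH:9]=[CH:1]/[O:7][CH2:4][C:3]#[CH:2])cc1>>COc1ccc([C@H:9]([CH:2]=[C:3]=[CH2:4])[CH:1]=[O:7])cc1`

The two reactions drawn here belong to one class: read from left to right, each is a propargyl Claisen-type [3,3]-sigmatropic rearrangement to an allene.

The methoxy member and the 4-methoxyphenyl member share one reacting core: O7 links a propargyl arm, made of the methylene carbon C4 and the alkyne carbons C3 and C2, to the alkene carbon C1, and C1 is double-bonded to C9. In both members C9-C2 forms and O7-C4 breaks in the same step, and the reacting atoms C9, C1, O7, C4, C3 and C2 form a ring of six atoms at the transition state. The bonds along the chain change with them: C1-O7 rises to a double bond, C4-C3 rises to a double bond, C9-C1 drops to a single bond, and C3-C2 goes from triple to double. The one group that differs sits on C9, an atom of the new bond. The methoxy member has the oxygen of a methoxy group bonded straight to C9. The 4-methoxyphenyl member has a benzene ring bonded to C9 through one ring carbon, with a methoxy group on the ring carbon opposite. Each product is an aldehyde, with C1 as the carbonyl carbon and O7 as its oxygen. C9 is now a saturated carbon holding one hydrogen, the aldehyde carbon, the group that differs and the allene C2, C3, C4, whose end C4 is a methylene.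

Each structure is the one optimised at B3LYP-D3(BJ)/def2-SVP, whatever the level of its energy; the numbers compared are electronic energies in the gas phase; for either member a barrier is the height above the reactant at its lowest located minimum; which barrier is the lower is said only for gaps over 1.0 kcal/mol.

For the methoxy member the barrier at B3LYP/def2-SVP is 26.4 kcal/mol, for the 4-methoxyphenyl member it is 29.6 kcal/mol: the two lie 3.2 kcal/mol apart, and the methoxy member has the lower barrier.

At B3LYP-D3(BJ)/def2-SVP, the methoxy member has a barrier of 23.7 kcal/mol and the 4-methoxyphenyl member one of 26.2 kcal/mol: the two lie 2.5 kcal/mol apart, and the methoxy member has the lower barrier.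

The methoxy member's barrier moves by -2.7 kcal/mol from B3LYP/def2-SVP to B3LYP-D3(BJ)/def2-SVP, the 4-methoxyphenyl member's by -3.4 kcal/mol; with its sign, as the 4-methoxyphenyl member's barrier less the methoxy member's, the gap reads +3.2 kcal/mol and then +2.5 kcal/mol: a move of 0.7 kcal/mol.

With 79 pairs of 54 reactions of this class counted, 2.8 kcal/mol is the median size of a barrier's move and 0.6 kcal/mol that of a gap's; eight of ten gaps move by 0.9 kcal/mol or less; of the 65 pairs whose gap is called at B3LYP/def2-SVP, the order at B3LYP-D3(BJ)/def2-SVP is the same in 59, the reverse in none and too close to call in 6; this pair is among those counted.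

When a further pair of the class is taken up, carry the gap over from B3LYP/def2-SVP to B3LYP-D3(BJ)/def2-SVP unchanged and allow 0.9 kcal/mol, which covers eight cases of ten; the barriers themselves move at least twice as far: 2.8 kcal/mol in the median against 0.6 kcal/mol; these numbers are on the change of level alone, not on how true either level is.

The gap of this pair moves by 0.7 kcal/mol, which lies within the 0.9 kcal/mol that covers eight cases of ten; the order of the two holds, with the methoxy member the lower at B3LYP/def2-SVP as at B3LYP-D3(BJ)/def2-SVP.

How often such an estimate holds was counted on some computed cases of the class; for further cases it may hold less often.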